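Student: Of the two new bonds that close this ring, which one gets going first?

Tutor: Let us begin with the step as drawn: `COC(=O)[C:9]#[N+:7][O-:5].C/[CH:1]=[N:2]/c1ccccc1>>COC(=O)[C:9]1=[N:7][O:5][C@H:1](C)[N:2]1c1ccccc1`

The step drawn here, read from left to right, is a 1,3-dipolar cycloaddition of a nitrile oxide to an imine.

Partner A is `COC(=O)[C:9]#[N+:7][O-:5]`, which bears O5, N7 and C9, and partner B is `C/[CH:1]=[N:2]/c1ccccc1`, which bears C1 and N2.

Now read the structures atom by atom. In partner A, C9 carries the ester group and is joined by a triple bond to N7. That nitrogen bears a formal plus charge and is bonded to O5, which bears a formal minus charge. In partner B, C1 carries a methyl group and a hydrogen and is joined by a double bond to N2, and N2 carries the phenyl ring.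

Two bonds form, C9-N2 and O5-C1, and these close a ring of five atoms: C9, N7, O5, C1 and N2. The bond C9-N7 is drawn triple on the left and double on the right, while N2-C1 drops to a single bond. So two questions stand open. Do C9-N2 and O5-C1 build up in step, or does one run ahead of the other? And which partner hands electrons to the other along the way?

To answer these, go to the transition state. The charges are IAO charges and the bond orders are of Wiberg's kind, in the IAO basis, at B3LYP-D3(BJ)/def2-SVP. The two forming bonds measure 2.00 Å for C9-N2 and 2.67 Å for O5-C1 at the transition state. For comparison, the finished ring has C9-N2 at 1.39 Å at the product end of the path and O5-C1 at 1.45 Å. Now the bond orders: the bond order of O5-C1 at the transition state, 0.10, is smaller than that of C9-N2, 0.34. Around these two, the optimised structure has a C9-N7 bond order of 2.01 at the transition state, an N2-C1 bond order of 1.73 and an N7-O5 bond order of 1.42.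

How far has each forming bond come? C9-N2 stands at 31% of its change in bond order, and O5-C1 stands at 11% of its change in bond order. That brings us to your question: along the path C9-N2 changes before O5-C1. The path runs in two stages through a single transition state, with no minimum between them. This is an early transition state.

Which partner gives electrons? Partner B has given up 0.17 e of charge at the transition state. Nitrogen N2 is the atom to look at here, and the calculation pairs N2 with a charge of -0.27 e at the reactant end of the path with N2 with a charge of -0.19 e at the transition state.

Next come the energies. Here the level is ωB97M-V/def2-TZVP//B3LYP-D3(BJ)/def2-SVP in the gas phase, energies are told in electronic energy and a barrier is measured from the separated molecules, save where something else is named. What does it cost to bend each partner into its shape at the saddle point? The electronic distortion energy of partner A at B3LYP-D3(BJ)/def2-SVP in the gas phase, 17.9 kcal/mol, is larger than that of partner B, 0.9 kcal/mol. Set against that cost stands an electronic interaction energy of -15.4 kcal/mol between the two distorted partners at the transition state at B3LYP-D3(BJ)/def2-SVP in the gas phase.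

How high is the climb, then? The calculation gives a barrier of 8.0 kcal/mol in electronic energy above the separated molecules at ωB97M-V/def2-TZVP//B3LYP-D3(BJ)/def2-SVP in the gas phase.

And where does the step end? It closes with a -45.1 kcal/mol reaction energy in electronic energy between the separate, relaxed molecules of the two sides at ωB97M-V/def2-TZVP//B3LYP-D3(BJ)/def2-SVP in the gas phase.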